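Given the reaction `C[CH2:8][CH:7]=O.NC(N)[NH2:2]>>NC(N)[NH:2][CH:7]=O.C[CH3:8]`, the forecaster judged the exchange intrinsically difficult. Two bonds break in it, C8-C7 and N2-H2, and two form, N2-C7 and H2-C8, so the carbonyl carbon C7 passes from C8 to N2 while H2 passes from N2 to C8. These changes run through a ring of four atoms: C8, C7, N2 and H2. Partner A is `NC(N)[NH2:2]`, which bears N2 and H2, and partner B is `C[CH2:8][CH:7]=O`, which bears C7 and C8.

The forecaster reasoned that the orbitals could not overlap well in the constrained ring. It argued that H2 would have to sit between two centres being pushed apart. The barrier was therefore expected to stand above those of typical polar addition steps. The forecaster argued that the carbonyl oxygen would make C7 electrophilic and that this would favour the approach of the nitrogen lone pair. The forecaster mistakenly assumed that the lone pair of N2 would be partly delocalised into the neighbouring amino framework, though N2 sits on a saturated carbon and is not conjugated with the other amino groups. It judged that the methyl group on C8 would give the departing ethyl fragment slight stabilisation. It reasoned that a nitrogen-carbonyl bond and an alkane carbon-hydrogen bond would be worth more than the broken carbon-carbon and nitrogen-hydrogen bonds. The step should therefore release energy. From that balance the forecaster concluded that the transition state should be central. N2-C7 should then be partly made and C8-C7 partly broken there. The forecaster inferred a definite length for each of these two bonds, stretched for C8-C7 and still long for N2-C7.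

The calculation now takes up the structures bond by bond. The new bond between nitrogen and carbon settles at N2-C7 measuring 1.35 Å at the product end of the path, and the optimised transition state has N2-C7 measuring 1.57 Å at the transition state. The forecast of 1.85 Å for N2-C7 is 0.28 Å longer than the calculated value. The breaking bond starts from C8-C7 measuring 1.51 Å at the reactant end of the path, and the optimised transition state has C8-C7 measuring 2.14 Å at the transition state. The forecast of 2.10 Å for C8-C7 is 0.04 Å shorter than the calculated value and counts as a hit. The migrating hydrogen starts out in N2-H2 measuring 1.02 Å at the reactant end of the path. The geometry of the transition state then holds it with N2-H2 measuring 1.23 Å at the transition state and H2-C8 measuring 1.52 Å. The path closes with H2-C8 measuring 1.10 Å at the product end of the path.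

How far each bond has travelled is the next question. Charges are IAO charges and bond orders are Wiberg bond orders in the IAO basis, at B3LYP-D3(BJ)/def2-SVP. The heavy-atom bonds of the ring show an N2-C7 bond order of 0.79 at the transition state and a C8-C7 bond order of 0.39. The two bonds to the migrating hydrogen show an N2-H2 bond order of 0.49 and an H2-C8 bond order of 0.27. N2-C7 has made 61% of its change in bond order, and C8-C7 has made 61% of its change in bond order. N2-H2 has made 47% of its change in bond order, and H2-C8 has made 28% of its change in bond order. N2-C7 and C8-C7 are about equally far along at the transition state, and N2-C7 is further along than H2-C8 at the transition state. The four forming and breaking bonds have made 49% of their change in bond order on average at the transition state, with a synchronicity of 0.84 at the transition state. The blind forecast that the transition state would be central holds: the transition state is central. The path runs in one stage, and along the path N2-H2 and H2-C8 change together.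

The atoms of the ring carry charge as well. The path opens with a charge of -0.55 e on N2 at the reactant end of the path, and the transition state has a charge of -0.35 e on N2 at the transition state. In the same way the path opens with a charge of -0.27 e on C8 at the reactant end of the path, and the transition state has a charge of -0.48 e on C8 at the transition state.

The energy of the step comes next. Barriers are counted from the separated molecules; unless something else is named they are given in electronic energy, in the gas phase, at ωB97M-V/def2-TZVP//B3LYP-D3(BJ)/def2-SVP. Bringing the two molecules into their transition-state shapes has a price, and the electronic distortion energy of partner B at B3LYP-D3(BJ)/def2-SVP in the gas phase, 66.4 kcal/mol, is larger than that of partner A, 22.8 kcal/mol. Next comes an electronic interaction energy of -32.4 kcal/mol between the two distorted partners at the transition state at B3LYP-D3(BJ)/def2-SVP in the gas phase. A first figure for the climb is a 56.9 kcal/mol barrier in electronic energy above the separated molecules at B3LYP-D3(BJ)/def2-SVP in the gas phase. The final figure is a 65.6 kcal/mol barrier in electronic energy above the separated molecules at ωB97M-V/def2-TZVP//B3LYP-D3(BJ)/def2-SVP in the gas phase. The blind forecast of 72.0 kcal/mol for the barrier in electronic energy above the separated molecules at ωB97M-V/def2-TZVP//B3LYP-D3(BJ)/def2-SVP in the gas phase lies 6.4 kcal/mol over the calculated value.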